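The question: by what path do the two partners of `Fc1ccc([C:9]#[N+:1][O-:2])cc1.CC[C:7]#[CH:4]>>CC[c:7]1[o:2][n:1][c:9](-c2ccc(F)cc2)[cH:4]1` become the ring on the right, and where along that path do the bonds change?

Two bonds must be made: C9-C4 and O2-C7. No bond is drawn as breaking outright, yet C9-N1 and C4-C7, both triple on the left, each drop to a double bond of the ring. In the left-hand partner, C9 carries the fluorophenyl group and is triply bonded to N1; N1 bears a formal positive charge and is joined to O2, which bears a formal negative charge. In the alkyne, C7 carries the ethyl group and C4 a hydrogen. Read off the two sides, C9 meets C4 and O2 meets C7, so the oxygen end of the left-hand partner goes to the carbon with the ethyl group and its carbon end goes to the carbon with the hydrogen. The new ring holds five atoms, C7, O2, N1, C9 and C4, and the fluorophenyl and ethyl groups stay where they were, on C9 and on C7.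

The step drawn here, read from left to right, is a 1,3-dipolar cycloaddition of a nitrile oxide to an alkyne.

Here the level is B3LYP-D3(BJ)/def2-SVP in the gas phase, energies are told in electronic energy and a barrier is measured from the complex of the two partners, save where something else is named. The bond orders are of Wiberg's kind, in the IAO basis.

The atoms to watch are the pairs C9 with C4 and O2 with C7. On the computed path, the point at 3% of the stretch of the path in which the bonds change has an electronic energy at B3LYP-D3(BJ)/def2-SVP in the gas phase of 12.4 kcal/mol above the complex of the two partners, with 2.48 Å for C9-C4 (bond order 0.08), 2.57 Å for O2-C7 (0.06).

How high is the barrier on this path? In the calculation the climb comes out as a barrier of 16.1 kcal/mol at B3LYP-D3(BJ)/def2-SVP in the gas phase, in electronic energy, above the complex of the two partners, set beside a barrier of 18.5 kcal/mol at ωB97M-V/def2-TZVP//B3LYP-D3(BJ)/def2-SVP in the gas phase, in electronic energy, above the complex of the two partners.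

Where on the path does the transition state lie? 22% of the stretch of the path in which the bonds change lies before the transition state.

How far have the two new bonds come at that transition state? Early or late is judged here by the bond orders: on average the two forming bonds have come 19% of their way at the transition state (early under 40%, late over 60%), which makes it early; the place on the way, in per cent of the stretch, is a second measure.

Do C9-C4 and O2-C7 change together or one after the other? Along the path C9-C4 changes before O2-C7.

At what place in the stretch does each bond reach the middle of its change? C9-C4 is half changed at 42% of the stretch of the path in which the bonds change, and O2-C7 is half changed at 57% of that stretch.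

Seen as a whole, the path runs in one stage.

The same four atoms come back into view: C9, C4, O2 and C7. For these four atoms, the point at 97% of the stretch of the path in which the bonds change has an electronic energy at B3LYP-D3(BJ)/def2-SVP in the gas phase of 58.5 kcal/mol below the complex of the two partners, with 1.48 Å for C9-C4 (bond order 1.17), 1.49 Å for O2-C7 (1.02).

From the point at 97% of that stretch the energy has 18.3 kcal/mol yet to fall to the minimum at the product end of the path. The calculation gives a -76.8 kcal/mol reaction energy at B3LYP-D3(BJ)/def2-SVP in the gas phase, in electronic energy, between the minima at the two ends of the path.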